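A: The forecaster had the drawing and the list of bonds that change; it had no number from the calculation. The step is `c1coc(-c2[c:4]([O:9][CH2:6][CH:11]=[CH2:3])[cH:12][cH:10][cH:1][cH:7]2)n1>>c1coc(C2=[CH:7][CH:1]=[CH:10][C@H:12]([CH2:3][CH:11]=[CH2:6])[C:4]2=[O:9])n1`.

B: What class of step is that?

A: The step drawn here, read from left to right, is a Claisen-type [3,3]-sigmatropic rearrangement of an allyl vinyl or allyl aryl ether, sulfide or amine.

B: Walk me through the drawing.

A: On the left, an allyl group hangs on O9, and O9 sits on C4 of a six-membered ring. C12, next to C4, carries a hydrogen. The other neighbour of C4 carries a five-membered ring with oxygen and nitrogen in it. C12-C3 forms and O9-C6 breaks. C4-O9 rises to a double bond, C6-C11 rises to a double bond, and C11-C3 drops to a single bond. The six-membered ring ends up as a dienone, with a hydrogen and the allyl group on C12.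

B: What did the forecaster make of the five-membered ring?

A: It reasoned that this ring would act as a mildly electron-withdrawing group. The forecaster argued that the group would make the carbon-oxygen bond a little easier to stretch, and that it would slightly disfavour attack of the allyl end on C12. It concluded that the two effects would roughly cancel. It expected a barrier close to that of the parent allyl ether without the five-membered ring.

B: And the look of the saddle point?

A: The forecaster reasoned that the dienone would lie above the reactant in energy, and that this would shift the transition state toward product. It judged that part of that price would be paid at the transition state, and that the saddle point would still be central.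

B: What about the two partial bonds?

A: It expected both to be long and of comparable length. It expected O9-C6 to be slightly longer than C12-C3 because cleavage would be further advanced.

B: Now the calculation. How high is the climb?

A: Unless something else is named, an energy here is an electronic energy at ωB97M-V/def2-TZVP on geometries from B3LYP-D3(BJ)/def2-SVP in the gas phase and a barrier is counted from the minimum at the reactant end of the path. In the calculation, keeping the structures of the saddle point and of the minima on both sides as B3LYP-D3(BJ)/def2-SVP gave them, the barrier in electronic energy above the minimum at the reactant end of the path in the gas phase is 30.9 kcal/mol at B3LYP-D3(BJ)/def2-SVP, 32.5 kcal/mol at PBE0-D3(BJ)/def2-TZVP, 36.4 kcal/mol at ωB97X-D/6-311+G(d,p), 37.5 kcal/mol at ωB97X-D/def2-TZVP and 37.7 kcal/mol at ωB97M-V/def2-TZVP. The blind forecast of 34.0 kcal/mol for the barrier in electronic energy above the minimum at the reactant end of the path at ωB97M-V/def2-TZVP//B3LYP-D3(BJ)/def2-SVP in the gas phase came out 3.7 kcal/mol too low.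

B: And between the two ends of the path?

A: The step comes with a reaction energy of 9.1 kcal/mol in electronic energy between the minima at the two ends of the path at ωB97M-V/def2-TZVP//B3LYP-D3(BJ)/def2-SVP in the gas phase. The path has a single stage. At the saddle point, the six atoms of the ring in which the bonds form and break lie roughly as in the chair form of cyclohexane.

B: Take the forming bond.

A: The product has C12-C3 measuring 1.57 Å at the product end of the path, and the optimised saddle point has C12-C3 measuring 2.22 Å at the transition state. The forecast of 2.15 Å for C12-C3 came out 0.07 Å too short, which counts as a hit.

B: The breaking bond?

A: The reactant has O9-C6 measuring 1.43 Å at the reactant end of the path, and the saddle point has O9-C6 measuring 2.15 Å at the transition state. The forecast of 2.22 Å for O9-C6 came out 0.07 Å too long, which counts as a hit. The guess that O9-C6 would be slightly longer than C12-C3 does not hold, though: at the saddle point it is the shorter of the two.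

B: Turn to the electrons.

A: The charges are IAO charges and the bond orders are of Wiberg's kind, in the IAO basis, at B3LYP-D3(BJ)/def2-SVP. The oxygen shows -0.36 e on O9 at the reactant end of the path, next to -0.44 e on O9 at the transition state. The carbon it is leaving shows -0.03 e on C6 at the reactant end of the path, next to -0.15 e on C6 at the transition state.

B: And the bonds of the ring?

A: The saddle point carries a C12-C3 bond order of 0.36 and an O9-C6 bond order of 0.27. Beside these stand a C4-O9 bond order of 1.48 and a C6-C11 bond order of 1.52.

B: How far has each of the two drawn bonds travelled?

A: C12-C3 stands at 39% of its change in bond order, and O9-C6 stands at 71% of its change in bond order. At the transition state, O9-C6 is further along than C12-C3. The two forming and breaking bonds have made 55% of their change in bond order on average at the transition state, with a synchronicity of 0.71 at the transition state.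

B: Where on the path does the saddle point stand, then?

A: The blind forecast that the transition state would be central holds: the saddle point is central.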